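A: Every bond stays in place on both sides of the step, and the start and the end carry one drawing. `Cc1cc(-c2ccc3c(c2)CC[C@H:2]3[N:7]2[CH2:1][CH2:4][CH:5]([N:3](C)C(=O)[NH:8][C@@H](C)c3ccc(C#CC4CC4)c(Cl)c3Cl)[CH2:6][CH2:9]2)ncn1`

B: The moving part is the ring C1-C4-C5-C6-C9-N7, closed by a bond from N7 back to C1. C5 carries N3, a urea nitrogen with a methyl group, and N7 carries C2, a ring carbon of an indane whose benzene ring bears a methylpyrimidine. H8 sits on the far urea nitrogen, beyond the carbonyl, and that nitrogen also holds the carbon leading to the dichlorophenyl ring with its cyclopropylethynyl arm.

A: What kind of step is this?

B: The step is a piperidine ring leaving its chair. N3 on C5 is equatorial and C2 on N7 is equatorial in the starting chair. From the chair the ring goes over to a boat-like form. The opposite chair lies beyond this step and was left out.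

A: Tell me how the blind forecast read that drawing.

B: The forecaster began from the piperidine, reasoning that leaving the most comfortable chair forces torsions through eclipsing near a half-chair, at a cost a little below that of cyclohexane, as the carbon–nitrogen bonds are shorter and the nitrogen inverts easily. It judged that the groups on C5 and N7, facing each other across the ring, can both stay pseudo-equatorial in a twist form and add little strain. It pictured the branched indane on N7 rotating away from the ring hydrogens, and the crowded N3 with its methyl group gaining some relief in a twisted ring. Its decisive thought was H8: in a boat-like end form, with N3 tipped over the ring towards N7, the urea hydrogen can reach the lone pair on the basic amine N7, a transannular hydrogen bond impossible in the diequatorial chair. It reasoned that in the gas phase nothing competes for that contact, which then pulls the end well down from a bare twist-boat. It held that the barrier gains less, as the bond forms only late.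

A: Where do the energies stand?

B: All of this is for the gas phase, in electronic energy, with barriers taken from the minimum where the turn starts; a free energy is named as such. The neural network potential OrbMol v2 stands in for ωB97M-V/def2-TZVPD throughout; only one starting conformer was followed.

A: And the climb itself?

B: The calculation gives a 4.7 kcal/mol barrier in electronic energy, and beside it stands 6.1 kcal/mol as a free energy of activation (298 K, low modes after Grimme). The same profile carries 0.5 kcal/mol in electronic energy for the reverse step. The end lies 4.2 kcal/mol above the start in electronic energy. The free energy of the step comes to 5.2 kcal/mol.

A: What do H8 and the ring do along the way?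

B: The contact H8···N7 moves from 3.6 Å through 2.3 Å at the top to 2.2 Å. By this distance, the hydrogen bond forms earlier than the forecaster expected. The total pucker of the ring moves from 0.58 Å through 0.58 Å at the top to 0.66 Å. The angle sum at N7 is about 335° in the chair, 335° at the top and about 340° in the boat-like form.

A: How did the forecast fare?

B: The guess for the barrier, 9.5 kcal/mol, lay 4.8 kcal/mol too high. On end minus start the forecaster said 3.0 kcal/mol, which is 1.2 kcal/mol too low.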